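Notes on this one, groups first: `C/[N:5]=[N+:2](\[O-:3])[C@@H:1](C)N>>C/[N:5]=[N:2]\[O:3][CH:1](C)N` has a methyl group and an amino group on C1, and a methyl group on N5. What changes in this step is this: a carbon-oxygen bond forms and a carbon-nitrogen bond breaks; the class of this step holds steps that start from one molecule, taken from a public data set and computed anew, that share one pattern of such changes with it. For the class it counts which bonds change and which of them share an atom, nothing else in the molecule; no member has more than 10 non-hydrogen atoms.

The reactant is an open chain of seven non-hydrogen atoms, with N2 as its hub. N2 carries a formal plus charge and has three neighbours: N5 through a double bond, and O3 and C1 through single bonds. O3 is a terminal oxygen with a formal minus charge, attached to N2 alone. C1 is a stereocentre, drawn with a defined configuration, and it bears one hydrogen besides its methyl and amino groups. N5 has two neighbours, N2 and its methyl group.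

The step moves C1 from nitrogen to oxygen: C1-N2 breaks and C1-O3 forms. Both bonds end on C1, and their other ends, N2 and O3, are bonded to each other. At the saddle point C1, N2 and O3 form a three-membered ring, and N5 lies outside it. The product is an isomer of the reactant, and its new bond is C1-O3. Both formal charges are gone. C1 now bears O3 next to its amino group, and its configuration is left unmarked in the drawing. O3 is a neutral oxygen linking N2 and C1, and N2 is a neutral nitrogen with N5 and O3 as its two neighbours.

B3LYP-D3(BJ)/def2-SVP for energies, geometries and harmonic frequencies alike, an ideal gas at 298.15 K and 1 atm; in this class one molecule passes through the saddle point, and barriers count from the minimum at the reactant end of the path. A Gibbs free energy of activation adds to the electronic barrier the changes in zero-point energy, thermal enthalpy and, times minus the temperature, entropy. This step's barrier: 50.4 kcal/mol in electronic energy, 46.3 kcal/mol in free energy; the correction is -4.1 kcal/mol. Taken alone the entropy term amounts to -1.7 kcal/mol; with one molecule, translation is kept and rotation nearly so, and what changes is vibration. Over 137 counted steps of the class: a median correction of -2.3 kcal/mol, -3.4 kcal/mol to -0.6 kcal/mol for four in five; this step's correction lies under that range. To estimate a further step of this class, take 2.3 kcal/mol off its electronic barrier and expect to be within 1.7 kcal/mol, as for at least four in five counted steps. Applied here the rule yields 48.1 kcal/mol, the calculation 46.3 kcal/mol; that leaves 1.8 kcal/mol, which is outside the margin.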